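`CC=[C:3]=[O:6].CC[C:5](C)=[C:2]=O`

A methyl group and an ethyl group sit on C5, the end carbon of ethylmethylketene, `CC[C:5](C)=[C:2]=O`. C5 carries no hydrogen atom. Beside it stands C2, the central carbon of that molecule, joined to C5 by one double bond and to its oxygen atom by another. The second molecule is methylketene, `CC=[C:3]=[O:6]`. Its end carbon, which has no label in the reaction, carries one methyl group and one hydrogen atom. That carbon is double-bonded to C3, the central carbon, and C3 is double-bonded to O6. Of the four labelled atoms, C5 and C2 belong to one molecule, and C3 and O6 to the other.

The two molecules are joined at two places: C5-C3 forms between the end carbon of ethylmethylketene and the central carbon of methylketene, and C2-O6 forms between the central carbon of ethylmethylketene and the oxygen atom of methylketene. C5-C2 drops to a single bond, and C3-O6 drops to a single bond.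

The product is `C/C=[C:3]1\[O:6][C:2](=O)[C@@:5]1(C)CC`. It contains a four-membered ring, and one of the ring atoms is oxygen. The ring runs C5, C3, O6, C2 and back to C5. C2 is a carbonyl carbon with its original oxygen atom, so the ring is a cyclic ester with O6 as its ring oxygen. C3 is double-bonded outside the ring to the former end carbon of methylketene. That carbon still carries its methyl group and its hydrogen atom, and the pair of carbons forms an ethylidene group on the ring. The methyl and ethyl groups stay on C5, now a quaternary ring carbon bonded to C3 and C2 and a stereocentre as drawn.

For this reaction's class there is a card, counted over 44 reactions that we computed ourselves; as drawn, each is a [2+2] cycloaddition of two ketenes to a 4-alkylidene beta-lactone (the diketene type), and each has a path that joins its two ends; all of them pair ketene or a monosubstituted ketene with a disubstituted ketene, come from parent structures in which the group on the end carbon of one ketene and the second group, beside methyl, on the end carbon of the other are varied, and have 8 to 10 non-hydrogen atoms in all. Energies are electronic energies at ωB97M-V/def2-TZVP//B3LYP-D3(BJ)/def2-SVP in the gas phase; a barrier counts from the separated molecules. The card's barriers have a median of 15.7 kcal/mol; eight of ten lie between 9.5 kcal/mol and 20.2 kcal/mol. How far such an estimate carries, the members show: left out in turn and given the median of the others, they are missed by 3.5 kcal/mol on the mean; for 43% of them the estimate lies within two kcal/mol. This reaction's own estimate, made without it, is 15.5 kcal/mol. Calculated, the barrier is 16.0 kcal/mol. That lies inside the span of the card's middle eight tenths. The estimate missed by 0.5 kcal/mol, too low; that is smaller than the card's mean error of 3.5 kcal/mol. At the saddle point, for C5-C3 the card's middle eight tenths run from 1.63 Å to 2.05 Å, the card's estimate is 1.92 Å, the calculated length 1.67 Å; for C2-O6 the card's middle eight tenths run from 2.18 Å to 2.51 Å, the card's estimate is 2.42 Å, the calculated length 2.45 Å. As judged by how far its bonds have changed, the saddle point is central.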